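Which bonds have to change in `C[C:5]([CH3:3])=[C:8](C)[CH-:6][N+:9]#[C:1]c1ccc(F)cc1>>C[C:5](=[CH2:3])/[C:8](C)=[CH:6]\[N:9]=[CH:1]\c1ccc(F)cc1`, and what does each side of this step look like?

Start with the two bonds at stake: H3-C1 forms, and H3-C3 breaks.

The step drawn here, read from left to right, is a [1,6] shift of hydrogen from a methyl group, cis to the dipole on the far carbon of the vinyl group, to the nitrile carbon of a C-vinyl nitrile ylide, giving a 2-azatriene.

On the left stands `C[C:5]([CH3:3])=[C:8](C)[CH-:6][N+:9]#[C:1]c1ccc(F)cc1`, the C-vinyl nitrile ylide. It carries a formal minus charge on C6, which bears one hydrogen, and a formal plus charge on N9. N9 is triply bonded to C1, the nitrile carbon, and C1 carries a para-fluorophenyl ring and no hydrogen. The vinyl group consists of C8 and C5, joined by a double bond, with C8 attached to C6. Each of these two carbons bears a methyl group, and C5 bears a second one, whose carbon is C3. H3 is one of the three hydrogens on C3. The chain from C3 to C1 runs through C5, C8, C6 and N9, six atoms counted with both ends.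

On the right stands `[CH2:3]=[C:5](C)/[C:8](C)=[CH:6]\[N:9]=[CH:1]\c1ccc(F)cc1`, which carries no formal charges. C3 is now a methylene end: with H3 gone, C3-C5 rises to a double bond. C5-C8 drops to a single bond, and C8-C6 rises to a double bond. C1 now holds the former H3 beside the para-fluorophenyl ring, and its link to N9 is drawn double.

Throughout this class one molecule becomes another; the geometries, the harmonic frequencies and the energies all come from one level, B3LYP-D3(BJ)/def2-SVP in the gas phase; both reaction energies are taken between the reactant and the product, each at its lowest located minimum, the reactant side's energy being taken off the product side's; each species counts as an ideal gas at 1 atm, 298.15 K; what is called the entropy term is minus the temperature times the change of entropy: plus where entropy is lost, minus where it is gained. For this step the calculation gives a reaction energy of -25.3 kcal/mol in electronic energy and of -22.2 kcal/mol in free energy: its correction is +3.1 kcal/mol. Zero-point energy and thermal enthalpy give +0.6 kcal/mol of the correction, the entropy term +2.5 kcal/mol. Across all classes, over 17,607 computed steps in which one molecule becomes another (none larger than 26 non-hydrogen atoms), the median of the corrections is +0.1 kcal/mol and four in five fall between -1.6 kcal/mol and +3.1 kcal/mol; for a step whose class is not counted, that gives the rule by the count of molecules: the electronic reaction energy as it stands, margin 3.0 kcal/mol. +2.2 kcal/mol is the median correction of 166 counted steps of this one class; four in five of them lie from +1.3 kcal/mol to +3.2 kcal/mol; this step's own correction lies inside that range. On a further step of the class the estimate of the reaction energy in free energy is its electronic reaction energy plus 2.2 kcal/mol, with a margin of 1.0 kcal/mol (how far that range reaches from its median: at least four in five of the counted steps stay within that margin); both margins are on the correction between the two kinds of energy, neither on the level's own error. Worked on this step, the rule by the count of molecules keeps -25.3 kcal/mol; the calculation has -22.2 kcal/mol; the two lie 3.1 kcal/mol apart, outside the count's margin of 3.0 kcal/mol. With the class known, -25.3 kcal/mol plus 2.2 kcal/mol comes to -23.1 kcal/mol, which leaves 0.9 kcal/mol to the computed -22.2 kcal/mol, inside the class's margin of 1.0 kcal/mol; here the class's rule comes nearer.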